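The reactant end of this path holds two partners: the carbonyl oxide `N#CC[C:4](CC#N)=[O+:2][O-:9]` and the alcohol `CC(C)[OH:8]`. In the first, the central carbon C4 carries two methylene groups, each of which ends in a cyano group, and it is double-bonded to O2. O2 bears the formal positive charge and is joined to O9, which bears the formal negative charge. In the second, the oxygen O8 carries the hydrogen H8 and a carbon with two methyl groups.

The step as drawn is `N#CC[C:4](CC#N)=[O+:2][O-:9].CC(C)[OH:8]>>CC(C)[O:8][C:4](CC#N)(CC#N)[O:2][OH:9]`. The step drawn here, read from left to right, is an addition of the O-H bond of a single water or alcohol molecule across a carbonyl oxide, computed in the gas phase.

Reading the drawing, two bonds form and one breaks. C4-O8 forms, O9-H8 forms, and O8-H8 breaks, so that H8 passes from O8 to O9. C4-O2 drops to a single bond. The product `CC(C)[O:8][C:4](CC#N)(CC#N)[O:2][OH:9]` therefore carries both O8 and O2 on C4, and O9 ends in H8. The two cyano groups and their methylene links are drawn alike on both sides. The drawing is silent on how high the path stands, where its transition state lies and how the drawn changes are spaced along it; those matters belong to the calculation, and this discussion keeps to the one computed path.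

Here the level is B3LYP-D3(BJ)/def2-SVP in the gas phase, energies are told in electronic energy and a barrier is measured from the complex of the two partners, save where something else is named. By bond order is meant the Wiberg bond order in the IAO basis.

The atoms to watch are C4, O8, O9 and H8. In the calculation, once 1% of the stretch of the path in which the bonds change lies behind, the electronic energy at B3LYP-D3(BJ)/def2-SVP in the gas phase has come to 4.5 kcal/mol above the complex of the two partners; C4-O8 measures 2.34 Å (bond order 0.12), O9-H8 measures 1.81 Å (0.11), O8-H8 measures 0.99 Å (0.76).

Where does the transition state lie? The transition state is reached at 33% of the stretch of the path in which the bonds change. And how far have the bond changes come there? Judged by how far the bond changes have come at the transition state, 23% on average (under 40% early, over 60% late), the transition state is early; the per cent of the stretch says where it lies on the way, which is another measure.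

How high is the barrier? The calculation finds a 6.3 kcal/mol barrier at B3LYP-D3(BJ)/def2-SVP in the gas phase, in electronic energy, above the complex of the two partners. Beside it stands a 4.9 kcal/mol barrier at ωB97M-V/def2-TZVP//B3LYP-D3(BJ)/def2-SVP in the gas phase, in electronic energy, above the complex of the two partners.

Along the path the bonds change in one stage. Do O9-H8 and O8-H8 change together or one after the other? Along the path O9-H8 and O8-H8 change together. And how do these two stand at the transition state? O9-H8 and O8-H8 are about equally far along at the transition state. At which points do the three drawn bonds reach the middle of their change? C4-O8 is half changed at 45% of the stretch of the path in which the bonds change, O9-H8 is half changed at 47% of that stretch, and O8-H8 is half changed at 47% of that stretch.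

The atoms C4, O8, O9 and H8 are worth a second look. Next, once 51% of the stretch of the path in which the bonds change lies behind, the electronic energy at B3LYP-D3(BJ)/def2-SVP in the gas phase has come to 0.6 kcal/mol below the complex of the two partners; C4-O8 measures 1.87 Å (bond order 0.59), O9-H8 measures 1.11 Å (0.59), O8-H8 measures 1.37 Å (0.29).

At 51% of that stretch the path is not yet at its end: the energy there lies 34.4 kcal/mol above the minimum at the product end of the path. The step as a whole has a -35.0 kcal/mol reaction energy at B3LYP-D3(BJ)/def2-SVP in the gas phase, in electronic energy, between the minima at the two ends of the path.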